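Bonds to sort out in `CC(C)[C:8]1=[C:9](C)[CH2:6][O:2][C:5](=O)[CH2:4]1>>CC(C)[C:8]([C:9](C)=[CH2:6])=[CH2:4].O=[C:5]=[O:2]`, read left to right: C4-C5 and C6-O2 break, and those are the only two that go.

As drawn, from left to right, this step is a retro-hetero-Diels-Alder loss of carbon dioxide from a 3,6-dihydro-2-pyranone to a diene.

Start with the reactant, `C[C:9]1=[C:8](C(C)C)[CH2:4][C:5](=O)[O:2][CH2:6]1`. Its ring has six atoms, and going round from the carbon-carbon double bond they run C8, C9, C6, O2, C5, C4. C8 and C9 share that double bond. C8 bears an isopropyl group and C9 a methyl group. C6 is a methylene between C9 and O2, and C4 is a methylene between C8 and C5. C5 is the carbonyl carbon of the ester group: it holds the unlabelled carbonyl oxygen by a double bond, and O2 and C4 by single bonds. O2 links C5 to C6.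

Each bond that breaks has a methylene at one end: C4 in C4-C5, C6 in C6-O2. The two flank the O2-C5 bond, which stays, and the C8-C9 bond lies across the ring from it. No pair of atoms that is apart in the reactant ends up bonded; everything else on the list is a change of order between neighbours. In the same step C4-C8 rises to a double bond, C9-C6 rises to a double bond and O2-C5 rises to a double bond, while C8-C9 drops to a single bond.

The diene `[CH2:6]=[C:9](C)[C:8](=[CH2:4])C(C)C` now has methylene ends at C4 and C6, with the isopropyl group still on C8 and the methyl group still on C9. C5 ends as the centre of `O=[C:5]=[O:2]`, double-bonded to O2 and to the carbonyl oxygen.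

Electronic energies in the gas phase, barriers from the reactant at its lowest located minimum; both levels on geometries from B3LYP-D3(BJ)/def2-SVP.

From B3LYP-D3(BJ)/def2-SVP to B3LYP-D3(BJ)/def2-TZVP this step's barrier goes from 38.6 kcal/mol to 35.8 kcal/mol: by -2.8 kcal/mol.

The class's own record, 476 steps computed alike: a median move of -2.9 kcal/mol, eight of ten from -3.5 kcal/mol to -2.3 kcal/mol: this step lies inside that span.

A next step of this class computed alike: its barrier at B3LYP-D3(BJ)/def2-SVP plus the class's median, give or take 0.6 kcal/mol, is what to expect at B3LYP-D3(BJ)/def2-TZVP: it held in eight of ten or more of these steps.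

For this step the sum is 35.7 kcal/mol and the barrier at B3LYP-D3(BJ)/def2-TZVP 35.8 kcal/mol: 0.1 kcal/mol apart, within the allowance.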